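`F[C:2][F:7].CC(C)(C(F)(F)F)[C:4]#[CH:1]`

Two bonds have to be made in this step, C2-C1 and C2-C4, and the drawing marks none as broken: `F[C:2][F:7].CC(C)(C(F)(F)F)[C:4]#[CH:1]>>CC(C)(C(F)(F)F)[C:4]1=[CH:1][C:2]1(F)[F:7]`.

One partner, `F[C:2][F:7]`, is a single carbon, C2, carrying two fluorine atoms, one of them labelled F7, and no other substituent. The other partner, `[CH:1]#[C:4]C(C)(C)C(F)(F)F`, ends in a carbon-carbon triple bond between C1 and C4. C1 bears the terminal hydrogen. C4 bears a quaternary carbon, which in turn holds two methyl groups and a trifluoromethyl group.

Both new bonds end on C2, and C1 and C4 stay joined to each other, so a ring closes. The molecule on the right, `CC(C)([C:4]1=[CH:1][C:2]1(F)[F:7])C(F)(F)F`, holds a three-membered ring with one double bond in it and both fluorine atoms on a single ring carbon. C1-C4, drawn triple on the left, is drawn double on the right. C1 still carries its hydrogen, C4 still carries the same quaternary carbon, and F7 stays on C2.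

As drawn, from left to right, this step is an addition of a singlet carbene to an alkyne (a cyclopropene forms).

The drawing leaves three things open: the height of the crossing between the two partners and the ring, the place of that crossing on the path, and the state of the two new bonds along the way. Two conventions hold from here on: unless something else is named, barriers are counted from the complex of the two partners and given in electronic energy, in the gas phase, at B3LYP-D3(BJ)/def2-SVP, and bond orders are Wiberg bond orders in the IAO basis.

How high is the crossing? The calculation finds a barrier of 7.5 kcal/mol above the complex of the two partners, in electronic energy at B3LYP-D3(BJ)/def2-SVP in the gas phase. Beside it stands a barrier of 14.2 kcal/mol above the complex of the two partners, in electronic energy at ωB97M-V/def2-TZVP//B3LYP-D3(BJ)/def2-SVP in the gas phase. The path has a single stage.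

Where does the transition state lie? 36% of the stretch of the path in which the bonds change lies before the transition state. Early or late is judged here by the bond orders: on average the two forming bonds have come 37% of their way at the transition state (early under 40%, late over 60%), which makes it early; the place on the way, in per cent of the stretch, is a second measure.

How do C2-C1 and C2-C4 stand on the way down from the transition state? Once 48% of the stretch of the path in which the bonds change lies behind, the electronic energy at B3LYP-D3(BJ)/def2-SVP in the gas phase has come to 5.2 kcal/mol above the complex of the two partners; C2-C1 measures 1.72 Å (bond order 0.69), C2-C4 measures 2.44 Å (0.51).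

And where do C2-C1 and C2-C4 stand at the close of that stretch? Once 98% of that stretch lies behind, the energy has come to -26.0 kcal/mol; C2-C1 measures 1.42 Å (bond order 1.06), C2-C4 measures 1.71 Å (0.85).

From the point at 98% of that stretch the energy has 27.4 kcal/mol yet to fall to the minimum at the product end of the path. The step has a reaction energy that comes to -53.4 kcal/mol between the minima at the two ends of the path, in electronic energy at B3LYP-D3(BJ)/def2-SVP in the gas phase.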